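Look at the drawing of `C[C:6]1=[C:4](CC(C)C)[CH2:3][C:1](=O)[O:9][CH2:5]1` and start with the substituents. C4 carries an isobutyl group, C6 carries a methyl group, and a double bond joins these two carbons. What stands next to them? Beside C4 sits the methylene carbon C3, and beside C6 sits the methylene carbon C5. C3 is bonded to C1, the carbonyl carbon of the ester group, and C5 is bonded to O9, the ester's ring oxygen. O9 is bonded to C1. Walk round the ring and you count six atoms, five carbons and one oxygen, with the carbonyl oxygen on C1 outside it.

Now the change itself: `CC(C)C[C:4]1=[C:6](C)[CH2:5][O:9][C:1](=O)[CH2:3]1>>CC(C)C[C:4]([C:6](C)=[CH2:5])=[CH2:3].O=[C:1]=[O:9]`. What do you see on the right-hand side? Two molecules, the diene `[CH2:5]=[C:6](C)[C:4](=[CH2:3])CC(C)C` and carbon dioxide, `O=[C:1]=[O:9]`. Which bonds must go? C3-C1 breaks, and C5-O9 breaks. That makes two cuts in one ring, so the ring falls into two fragments: one holds C1, O9 and the carbonyl oxygen, the other holds the four carbons C3, C4, C6 and C5. What becomes of the bonds that remain? O9-C1 rises to a double bond, and C1 then bears two double bonds to oxygen. In the four-carbon fragment, C3-C4 rises to a double bond and C6-C5 rises to a double bond, while C4-C6 drops to a single bond. The isobutyl group on C4 and the methyl group on C6 therefore end up on the two inner carbons of the diene, and C3 and C5 become its methylene ends. Go round the ring once more: every one of its six bonds is on your list, two breaking, three rising to double bonds, one dropping to a single bond. How high is the pass that this change has to cross?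

Energies are electronic, at B3LYP-D3(BJ)/def2-SVP; the barrier is counted from the minimum at the reactant end of the path; each number in a solvent rests on single points at the gas-phase geometries and is set against the gas phase; 0.5 kcal/mol or less counts as about the same. The calculation finds a barrier of 38.8 kcal/mol in the gas phase. With the conductor-like model, acetonitrile lowers the barrier by 3.5 kcal/mol; toluene lowers it by 1.8 kcal/mol. With SMD, acetonitrile lowers the barrier by 2.5 kcal/mol; toluene lowers it by 0.9 kcal/mol. The two continuum models part most for acetonitrile: SMD gives a barrier 1.0 kcal/mol higher than the conductor-like model. The charges are IAO charges. The labelled atoms are the ring atoms as drawn, C1, C3, C4, C5, C6 and O9: C3-C1 and C5-O9 break, C3-C4, C6-C5 and O9-C1 rise to double bonds, and C4-C6 drops to a single bond. The labelled atoms bear 0.31 e more charge, whatever its sign, at the transition state than at the reactant end of the path. Of every 100 steps computed alike whose labelled atoms bear over 0.10 e more charge, signs aside, at the transition state, acetonitrile in the conductor-like model lowers the barrier in 64, leaves it about the same in 20 and raises it in 16: this step is one of the 64 with the lower barrier; in SMD acetonitrile lowers this step's barrier.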